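`CC[C:8]#[N+:4][CH2-:7].C=[C:1]=[CH2:2]`

An ethyl group sits on C8, and C8 is triple-bonded to N4, the atom with the formal plus charge. N4 also carries C7, a bare methylene end with the formal minus charge. The other partner carries only hydrogens: C1 is the central carbon with a double bond on each side, and C2 is one of its two methylene ends. The step as drawn: `CC[C:8]#[N+:4][CH2-:7].C=[C:1]=[CH2:2]>>C=[C:1]1[CH2:7][N:4]=[C:8](CC)[CH2:2]1`.

The step drawn here, read from left to right, is a 1,3-dipolar cycloaddition of a nitrile ylide to an alkene.

Two bonds form, C8-C2 and C7-C1, while C2-C1 drops to a single bond and C8-N4 drops to a double bond. The product `C=C1CN=C(CC)C1` has a five-membered ring with an exocyclic methylene.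

From the structures the forecaster reasoned that a high-lying occupied orbital made the dipole very reactive and that C1 was a good acceptor. It expected an easy climb. For the reaction energy, the forecaster reasoned that two strong sigma bonds would replace two weak pi bonds and that the dipole's charge separation would vanish. It expected a strongly negative value.

First the convention: the setting, unless another is named: electronic energy, ωB97M-V/def2-TZVP//B3LYP-D3(BJ)/def2-SVP, the gas phase, with a barrier measured from the separated molecules. For this saddle point the calculation finds a 9.0 kcal/mol barrier in electronic energy above the separated molecules at ωB97M-V/def2-TZVP//B3LYP-D3(BJ)/def2-SVP in the gas phase. The blind forecast of 9.0 kcal/mol for the barrier in electronic energy above the separated molecules at ωB97M-V/def2-TZVP//B3LYP-D3(BJ)/def2-SVP in the gas phase turned out exactly right, which counts as a hit.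

Now the same saddle point in other kinds of energy. The next rung is a 10.4 kcal/mol barrier in electronic energy with zero-point energy above the separated molecules at ωB97M-V/def2-TZVP//B3LYP-D3(BJ)/def2-SVP in the gas phase. Enthalpy brings a 9.8 kcal/mol barrier in enthalpy above the separated molecules at ωB97M-V/def2-TZVP//B3LYP-D3(BJ)/def2-SVP in the gas phase. Free energy arrives at a 21.0 kcal/mol barrier in free energy (harmonic, 1 atm) above the separated molecules at ωB97M-V/def2-TZVP//B3LYP-D3(BJ)/def2-SVP in the gas phase. Grimme's treatment of the low modes gives a 21.5 kcal/mol barrier in free energy (low modes after Grimme, 1 atm) above the separated molecules at ωB97M-V/def2-TZVP//B3LYP-D3(BJ)/def2-SVP in the gas phase.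

The standard state fixes the concentration at which each species is counted, and for a dissolved species that reference is a molar concentration in place of a gas pressure. On the molar footing the harmonic treatment gives a 19.1 kcal/mol barrier in free energy (harmonic, 1 M) above the separated molecules at ωB97M-V/def2-TZVP//B3LYP-D3(BJ)/def2-SVP in the gas phase. The molar counterpart with Grimme's low modes is a 19.6 kcal/mol barrier in free energy (low modes after Grimme, 1 M) above the separated molecules at ωB97M-V/def2-TZVP//B3LYP-D3(BJ)/def2-SVP in the gas phase.

Next, one set of geometries under several levels: on the geometries optimised at B3LYP-D3(BJ)/def2-SVP, the saddle point's and those of the minima on both sides, the barrier in electronic energy above the separated molecules in the gas phase comes to 6.3 kcal/mol at B3LYP-D3(BJ)/def2-SVP, 10.4 kcal/mol at B3LYP/6-31G(d), 7.8 kcal/mol at B3LYP-D3(BJ)/def2-TZVP, 9.2 kcal/mol at ωB97X-D/6-311+G(d,p) and 9.0 kcal/mol at ωB97M-V/def2-TZVP. Counted against the level of the geometries, from B3LYP-D3(BJ)/def2-SVP to B3LYP/6-31G(d)//B3LYP-D3(BJ)/def2-SVP the barrier, counted from the separated molecules, rises by 4.1 kcal/mol; both barriers are in electronic energy in the gas phase. From B3LYP-D3(BJ)/def2-SVP to B3LYP-D3(BJ)/def2-TZVP//B3LYP-D3(BJ)/def2-SVP the barrier, counted from the separated molecules, rises by 1.5 kcal/mol; both barriers are in electronic energy in the gas phase. From B3LYP-D3(BJ)/def2-SVP to ωB97X-D/6-311+G(d,p)//B3LYP-D3(BJ)/def2-SVP the barrier, counted from the separated molecules, rises by 2.9 kcal/mol; both barriers are in electronic energy in the gas phase.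

Last, where the step leads. The path ends with a reaction energy of -86.1 kcal/mol in electronic energy between the minima at the two ends of the path at ωB97M-V/def2-TZVP//B3LYP-D3(BJ)/def2-SVP in the gas phase. The geometry level has a reaction energy of -79.6 kcal/mol in electronic energy between the minima at the two ends of the path at B3LYP-D3(BJ)/def2-SVP in the gas phase. The separated species show a reaction energy of -88.3 kcal/mol in electronic energy between the separate, relaxed molecules of the two sides at ωB97M-V/def2-TZVP//B3LYP-D3(BJ)/def2-SVP in the gas phase. The blind forecast of -65.0 kcal/mol for the reaction energy in electronic energy between the separate, relaxed molecules of the two sides at ωB97M-V/def2-TZVP//B3LYP-D3(BJ)/def2-SVP in the gas phase turned out 23.3 kcal/mol too high.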